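`C[C:4](=[O:6])[O:3][CH2:9][CH2:7]c1cccc(C#N)c1>>C[C:4]([OH:6])=[O:3].N#Cc1cccc([CH:7]=[CH2:9])c1`

`C[C:4](=[O:6])[O:3][CH2:9][CH2:7]c1ncco1>>C[C:4]([OH:6])=[O:3].c1coc([CH:7]=[CH2:9])n1`

The two reactions drawn here belong to one class: read from left to right, each is an ester pyrolysis (syn elimination of an acid from a carboxylic or carbonic ester).

One thing differs between the two structures: the group on C7, a cyano-bearing benzene ring in the 3-cyanophenyl member and an oxazole ring in the oxazol-2-yl member. Each starting molecule is an acetate ester. The carbonyl carbon C4 carries a methyl group, the double-bonded oxygen O6 and the ester oxygen O3. O3 is joined to the methylene carbon C9, C9 is joined to C7, and C7 holds H7 and the changed group. In the 3-cyanophenyl group, the cyano group stands meta to the ring carbon joined to C7. The oxazol-2-yl group is a ring of five atoms, joined to C7 through the carbon that lies between its oxygen and its nitrogen. In both members H7-O6 forms, H7-C7 breaks and C9-O3 breaks. C7-C9 rises to a double bond, O3-C4 rises to a double bond, and C4-O6 drops to a single bond. H7, O6, C4, O3, C9 and C7 make up a ring of six atoms at the transition state. The changed group sits directly on one of these reacting atoms, C7, which loses its bond to H7. Both members give acetic acid, and each gives an alkene with the changed group on C7.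

The energies at both levels rest on the geometries optimised at B3LYP-D3(BJ)/def2-SVP; either member's barrier starts from the reactant at its lowest located minimum; no lower barrier is named where the two lie within 1.0 kcal/mol; the barriers are told in electronic energy, in the gas phase.

At B3LYP-D3(BJ)/def2-SVP the barrier is 45.2 kcal/mol for the 3-cyanophenyl member and 42.9 kcal/mol for the oxazol-2-yl member: the two lie 2.3 kcal/mol apart, and the oxazol-2-yl member has the lower barrier.

The 3-cyanophenyl member's barrier stands at 45.0 kcal/mol and the oxazol-2-yl member's at 42.8 kcal/mol at B3LYP-D3(BJ)/def2-TZVP; the gap is 2.2 kcal/mol, and the lower barrier is the oxazol-2-yl member's.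

With the change of level the 3-cyanophenyl member's barrier moves by -0.2 kcal/mol and the oxazol-2-yl member's by -0.1 kcal/mol; the oxazol-2-yl member's barrier less the 3-cyanophenyl member's makes a gap of -2.3 kcal/mol before the change and of -2.2 kcal/mol after, a move of 0.1 kcal/mol.

Across 157 counted pairs of 169 reactions in this class, the sizes of the moves have these medians: 1.2 kcal/mol for a barrier, 0.5 kcal/mol for a gap; for eight of ten gaps the move is 1.2 kcal/mol or less; 105 of the pairs have a gap that is called at B3LYP-D3(BJ)/def2-SVP: at B3LYP-D3(BJ)/def2-TZVP the order is kept in 94 of these, turned round in none and too close to call in 11; this pair is among those counted.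

As for a further pair of this class, the gap at B3LYP-D3(BJ)/def2-SVP carries over to B3LYP-D3(BJ)/def2-TZVP as it is, within 1.2 kcal/mol in eight cases of ten; against a gap's 0.5 kcal/mol, a barrier's own median move is 1.2 kcal/mol: twice as much or more; these numbers are on the change of level alone, not on how true either level is.

Here the gap moves by 0.1 kcal/mol and so lies within the 1.2 kcal/mol that eight of ten keep; the order of the two holds, with the oxazol-2-yl member the lower at B3LYP-D3(BJ)/def2-SVP as at B3LYP-D3(BJ)/def2-TZVP.

How often such an estimate holds was counted on some computed cases of the class; for further cases it may hold less often.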